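What is the barrier of the step `C[S:1][O:4][C:3]1([C:2]#[C:6]CC#N)CCCC1>>C[S@@:1](=[O:4])[C:6](CC#N)=[C:2]=[C:3]1CCCC1`, and how does its value depend on the kind of energy and on the starting point of the count?

In `C[S:1][O:4][C:3]1([C:2]#[C:6]CC#N)CCCC1`, S1 carries a methyl group and is bonded to O4. O4 sits on C3, which belongs to a five-membered carbon ring and also carries C2. C2 is triple-bonded to C6, and C6 bears the cyanomethyl group. C6-S1 forms and C3-O4 breaks. In `C[S@@:1](=[O:4])[C:6](=[C:2]=[C:3]1CCCC1)CC#N`, O4 is bonded to S1 alone and C2 is the middle carbon of an allene. As drawn, from left to right, this step is a [2,3]-sigmatropic rearrangement of a propargylic sulfenate to an allenyl sulfoxide.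

The forecaster pictured one five-membered cyclic transition state and no intermediate. The forecaster reasoned that the C3-O4 bond should be weakened at the fully substituted C3. The forecaster thought the cyanomethyl group should stabilise the slight negative character at C6. The forecaster judged the methyl group on S1 to be no obstacle. It concluded that the step should run readily. The forecaster argued that the sulfur-oxygen double bond of the sulfoxide should be much stronger than the single bond of the sulfenate. The new carbon-sulfur bond was expected to compensate for the lost carbon-oxygen bond. The allene should cost a little against the alkyne. The forecaster still expected a downhill balance.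

An answer needs a convention: the level is ωB97M-V/def2-TZVP//B3LYP-D3(BJ)/def2-SVP in the gas phase, the energies are given in electronic energy and a barrier is counted from the reactant at its lowest located minimum, unless something else is named. The calculation gives the step a 20.6 kcal/mol barrier in electronic energy above the reactant at its lowest located minimum at ωB97M-V/def2-TZVP//B3LYP-D3(BJ)/def2-SVP in the gas phase. The blind forecast of 17.0 kcal/mol for the barrier in electronic energy above the reactant at its lowest located minimum at ωB97M-V/def2-TZVP//B3LYP-D3(BJ)/def2-SVP in the gas phase turned out 3.6 kcal/mol too low.

Zero-point energy enters first and gives a 19.5 kcal/mol barrier in electronic energy with zero-point energy above the reactant at its lowest located minimum at ωB97M-V/def2-TZVP//B3LYP-D3(BJ)/def2-SVP in the gas phase. Enthalpy brings a 19.1 kcal/mol barrier in enthalpy above the reactant at its lowest located minimum at ωB97M-V/def2-TZVP//B3LYP-D3(BJ)/def2-SVP in the gas phase. Free energy with harmonic vibrations comes to a 21.0 kcal/mol barrier in free energy (harmonic, 1 atm) above the reactant at its lowest located minimum at ωB97M-V/def2-TZVP//B3LYP-D3(BJ)/def2-SVP in the gas phase. The other standard state yields a 21.0 kcal/mol barrier in free energy (harmonic, 1 M) above the reactant at its lowest located minimum at ωB97M-V/def2-TZVP//B3LYP-D3(BJ)/def2-SVP in the gas phase.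

The treatment of low modes after Grimme places the entropy of each vibration between that of a harmonic oscillator and that of a free rotor, the softer the vibration, the closer to the rotor, while zero-point energy and enthalpy stay harmonic. This treatment gives a 20.3 kcal/mol barrier in free energy (low modes after Grimme, 1 atm) above the reactant at its lowest located minimum at ωB97M-V/def2-TZVP//B3LYP-D3(BJ)/def2-SVP in the gas phase. Its counterpart for the other standard state is a 20.3 kcal/mol barrier in free energy (low modes after Grimme, 1 M) above the reactant at its lowest located minimum at ωB97M-V/def2-TZVP//B3LYP-D3(BJ)/def2-SVP in the gas phase.

The path itself offers a second starting point, with a 20.6 kcal/mol barrier in electronic energy above the minimum at the reactant end of the path at ωB97M-V/def2-TZVP//B3LYP-D3(BJ)/def2-SVP in the gas phase.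

Where the step leads is the last question. The calculation reports a 5.4 kcal/mol reaction energy in electronic energy between the minima at the two ends of the path at B3LYP-D3(BJ)/def2-SVP in the gas phase. The step delivers a -2.2 kcal/mol reaction energy in electronic energy between the minima at the two ends of the path at ωB97M-V/def2-TZVP//B3LYP-D3(BJ)/def2-SVP in the gas phase. The two species show a -3.9 kcal/mol reaction energy in electronic energy between the reactant and the product, each at its lowest located minimum at ωB97M-V/def2-TZVP//B3LYP-D3(BJ)/def2-SVP in the gas phase. The blind forecast of -23.0 kcal/mol for the reaction energy in electronic energy between the reactant and the product, each at its lowest located minimum at ωB97M-V/def2-TZVP//B3LYP-D3(BJ)/def2-SVP in the gas phase turned out 19.1 kcal/mol too low.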